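Take the nitrone `c1ccc([N+:2](=[CH2:5])[O-:6])cc1` and the alkyne `COC[C:9]#[C:4]C`: the same two molecules can join in two ways, and the difference lies in which alkyne carbon ends up on oxygen. Start with what the drawings give. In the nitrone, C5 is the methylene end, N2 carries the phenyl ring, and O6 is the oxygen end. In the alkyne, C9 carries the methoxymethyl group and C4 carries the methyl group.

Path 2 is drawn as `c1ccc([N+:2](=[CH2:5])[O-:6])cc1.COC[C:9]#[C:4]C>>COC[C:9]1=[C:4](C)[O:6][N:2](c2ccccc2)[CH2:5]1`. Here C5-C9 forms and O6-C4 forms, and the carbon attached to ring oxygen carries the methyl group. Path 1 is drawn as `c1ccc([N+:2](=[CH2:5])[O-:6])cc1.COC[C:9]#[C:4]C>>COC[C:9]1=[C:4](C)[CH2:5][N:2](c2ccccc2)[O:6]1`. Here C5-C4 forms and O6-C9 forms, and the carbon attached to ring oxygen carries the methoxymethyl group. Each product is a five-membered ring made of O6, N2, C5, C4 and C9. In both products C5-N2 drops to a single bond, and the triple bond of the alkyne ends up as a double bond between C4 and C9. No atom leaves either molecule, and the phenyl ring stays on N2. Anyone planning to make one of these rings has to tell two isomers apart, and the drawings alone leave three things open. How far have the new bonds come at each transition state? How high is each barrier? Does the calculation separate the two paths?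

Take the bonds to begin with, and one convention for reading them: by bond order is meant the Wiberg bond order in the IAO basis, by charge the IAO charge, at B3LYP-D3(BJ)/def2-SVP. On both paths the reacting atoms form a ring of five atoms at the transition state. For the orientation that puts oxygen on the methyl-bearing carbon, C5-C9 stands at 32% of its change in bond order at the transition state of path 2, and O6-C4 stands at 24% of its change in bond order. For the orientation that puts oxygen on the carbon with the methoxymethyl group, C5-C4 stands at 34% of its change in bond order at the transition state of path 1, and O6-C9 stands at 25% of its change in bond order. Placed along the way from the two molecules to the ring, the transition state is early in both paths.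

Now the heights. The level is ωB97M-V/def2-TZVP//B3LYP-D3(BJ)/def2-SVP in the gas phase, the energies are given in electronic energy and a barrier is counted from the separated molecules, unless something else is named. Set side by side, the barrier in electronic energy above the separated molecules at ωB97M-V/def2-TZVP//B3LYP-D3(BJ)/def2-SVP in the gas phase on path 1, 10.4 kcal/mol, and that on path 2, 9.6 kcal/mol, are about the same. Expressed as a single gap, the barrier in electronic energy above the separated molecules at ωB97M-V/def2-TZVP//B3LYP-D3(BJ)/def2-SVP in the gas phase of path 2 and that of path 1 lie 0.8 kcal/mol apart, which counts as about the same. Does that gap pick out one of the two rings? Path 2 and path 1 lie too close to name a winner.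

What, then, can be read from the transition states themselves? On the nitrone end, the two paths are about the same in the charge on C5 and the charge on O6, all at the transition state. The alkyne carbons are the next place to look, as they take different partners on the two paths. With C5-C9 and O6-C4 forming, the calculation has C9 with a charge of -0.12 e at the transition state of path 2 and C4 with a charge of 0.02 e. With C5-C4 and O6-C9 forming, the optimised structure has C4 with a charge of -0.08 e at the transition state of path 1 and C9 with a charge of -0.02 e.

The two finished rings are isomers, and the calculation compares them directly: the reaction energy in electronic energy between the separate, relaxed molecules of the two sides at ωB97M-V/def2-TZVP//B3LYP-D3(BJ)/def2-SVP in the gas phase on path 1, -52.6 kcal/mol, is higher than that on path 2, -55.7 kcal/mol. Last, the two barriers again, taken straight from the geometry optimisations: the barrier in electronic energy above the separated molecules at B3LYP-D3(BJ)/def2-SVP in the gas phase on path 1, 5.2 kcal/mol, and that on path 2, 4.6 kcal/mol, are about the same.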